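`C[C@@:7]1(c2ccncc2)[CH2:5][CH:6]=[N:2]1>>C/[C:7](c1ccncc1)=[N:2]\[CH:6]=[CH2:5]`

`C[C@@:7]1(c2ccoc2)[CH2:5][CH:6]=[N:2]1>>C/[C:7](c1ccoc1)=[N:2]\[CH:6]=[CH2:5]`

One class holds both reactions shown: taken from left to right as drawn, either one is a four-electron ring opening of a 1-azetine.

Same in both the 4-pyridyl member and the 3-furyl member: the four reacting atoms C5, C6, N2 and C7, and what happens to their bonds. Left-hand side of each: a four-membered ring of three carbons and one nitrogen. Going round it, the atoms are C7, C5, C6 and N2, closing back on C7, and the ring's double bond is C6-N2. C5 is a methylene, C6 carries one hydrogen, and C7 carries a methyl group and the varied group. Right-hand side of each: no ring, just an open chain running C5, C6, N2, C7. The changes, noted once for both members: C5-C7 breaks, C5-C6 rises to a double bond, N2-C7 rises to a double bond, and C6-N2 drops to a single bond. No new pair of atoms gets bonded. On the right-hand side, C5 is a terminal methylene. The one group that is changed: a 4-pyridyl group in the 4-pyridyl member, a 3-furyl group in the 3-furyl member. It sits directly on C7 on both sides, so on an atom whose bonds change: a ring atom on the left-hand side, the carbon end of N2-C7 on the right-hand side.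

The four reaction energies are electronic energies, computed at B3LYP-D3(BJ)/def2-SVP; a reaction energy is, for both members, the difference between the reactant and the product, each at its lowest located minimum, left-hand side subtracted from right-hand side; the same structures, those optimised in the gas phase, are used in both media; reaction energies are ranked with their signs, the more negative being the lower, and not ranked at 1.0 kcal/mol or less apart.

In the gas phase the reaction energy of the 4-pyridyl member is -11.7 kcal/mol and that of the 3-furyl member -13.6 kcal/mol; the two differ by 1.9 kcal/mol, with the 3-furyl member the lower.

In a conductor-like polarizable continuum model of acetonitrile the 4-pyridyl member shows a reaction energy of -11.0 kcal/mol, the 3-furyl member one of -13.5 kcal/mol: a difference of 2.5 kcal/mol, and the 3-furyl member lies lower.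

On paper, the 3-furyl member's reaction forwards and the 4-pyridyl member's backwards add up to an exchange, whose energy is the 3-furyl member's reaction energy less the 4-pyridyl member's.

The step from the gas phase to the conductor-like model of acetonitrile changes the reaction energy of the 4-pyridyl member by +0.7 kcal/mol and that of the 3-furyl member by +0.1 kcal/mol; with its sign, the difference is -1.9 kcal/mol before and -2.5 kcal/mol after the change, 0.6 kcal/mol apart.

In this class, where 313 pairs of 264 reactions are counted, the median sizes are 0.9 kcal/mol for the shift of a reaction energy and 0.4 kcal/mol for the change of a difference; in eight pairs out of ten the change stays at 0.8 kcal/mol or less; a lower member can be named in the gas phase in 232 pairs: in the conductor-like model of acetonitrile the same member is lower in 218, the other in none, and the call is too close in 14; this pair was itself counted.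

In the case of one more pair from this class, the difference in the gas phase serves as the estimate in the conductor-like model of acetonitrile, to within 0.8 kcal/mol eight times out of ten; the lower member stays the lower in 218 of 232 pairs that can be ranked; the 0.4 kcal/mol of a difference compares with 0.9 kcal/mol for a reaction energy on its own: at least double; the 0.8 kcal/mol reflects how the differences scatter, not how accurate the continuum model is.

This pair's own difference changes by 0.6 kcal/mol between the two settings, within the rule's 0.8 kcal/mol; and the 3-furyl member keeps the lower reaction energy from the gas phase to the conductor-like model of acetonitrile.

How often such an estimate holds was counted on some computed cases of the class; for further cases it may hold less often.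

The gas-phase reaction energies are better taken from ωB97M-V/def2-TZVP, which on the same geometries gives -4.7 kcal/mol for the 4-pyridyl member and -6.6 kcal/mol for the 3-furyl member.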